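On seeing `C/[CH:7]=[CH:9]\[CH:1]=[CH:4]/N` drawn next to `C[CH:7]1[CH:9]=[CH:1][CH:4]1N`, the forecaster thought at once of a diene folding up into a cyclobutene. The two ends of the carbon chain, C4 with its amino group and C7 with its methyl group, have to meet. C4-C7 forms, and that closes a ring of four carbons. In the drawing C4-C1 drops to a single bond. C9-C7 drops to a single bond as well. Between them, C1-C9 rises to a double bond. The whole change, with its labels, is `C/[CH:7]=[CH:9]\[CH:1]=[CH:4]/N>>C[CH:7]1[CH:9]=[CH:1][CH:4]1N`.

The forecaster reasoned that nothing has to break here and that only the double bonds are rearranged. It reasoned that the cost would lie in giving up the conjugation of the open chain, in twisting the two end carbons, and in building a small ring with a double bond inside it. The forecaster judged the closure to be a climb in energy from the open diene to the ring. From that it expected the barrier to be raised, and it expected the transition state to sit toward the product side. The amino group on C4 was thought to steady the open form through its conjugation with the chain, which should push the barrier up. The forecaster argued that the same group would also help the twisted transition state, so that its net effect would be small. The methyl group on C7 was expected to add a small further cost as it moves past the amino group during the twist. For the new bond, the forecaster pictured both end carbons as already changing their hybridisation at the top of the climb. The distance between them should then be short against the open chain but still longer than a finished single bond.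

Now to the calculation, starting with geometry. In the optimised saddle point the reacting atoms form a ring of four atoms, and it shows C4-C7 at 2.28 Å at the transition state. On this distance, the forecast of 2.15 Å for C4-C7 was 0.13 Å too short, which counts as a hit. For reference, the finished ring has C4-C7 at 1.59 Å at the product end of the path.

The next question is how far the bonds have come at that point. A word on terms: by bond order is meant the Wiberg bond order in the IAO basis, by charge the IAO charge, at B3LYP-D3(BJ)/def2-SVP. The calculation finds C4-C7 with a bond order of 0.48 at the transition state. The two bonds drawn double in the diene appear as C4-C1 with a bond order of 1.25 and C9-C7 with a bond order of 1.33. The bond in the middle of the chain appears as C1-C9 with a bond order of 1.61. Expressed as progress, C4-C7 has made 48% of its change in bond order. The path has a single stage. Concerning the place of the saddle point along the way, the blind forecast that the transition state would be late does not hold: the transition state is central.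

The charges on the two ends can be read in pairs. The amino-bearing carbon carries -0.02 e on C4 at the reactant end of the path and 0.02 e on C4 at the transition state. The methyl-bearing carbon carries -0.16 e on C7 at the reactant end of the path and -0.18 e on C7 at the transition state.

That leaves the energies, and a convention is needed: what follows is electronic energy at M06-2X/def2-TZVP on geometries from B3LYP-D3(BJ)/def2-SVP in the gas phase wherever nothing else is named, with each barrier counted from the minimum at the reactant end of the path. From open chain to ring the computed result is a 15.0 kcal/mol reaction energy in electronic energy between the minima at the two ends of the path at M06-2X/def2-TZVP//B3LYP-D3(BJ)/def2-SVP in the gas phase. For the height of the climb there are three methods to look at. One of them yields a barrier of 57.0 kcal/mol in electronic energy above the minimum at the reactant end of the path at B3LYP-D3(BJ)/def2-SVP in the gas phase. A second yields a barrier of 59.1 kcal/mol in electronic energy above the minimum at the reactant end of the path at ωB97M-V/def2-TZVP//B3LYP-D3(BJ)/def2-SVP in the gas phase. The third puts a barrier of 60.7 kcal/mol in electronic energy above the minimum at the reactant end of the path at M06-2X/def2-TZVP//B3LYP-D3(BJ)/def2-SVP in the gas phase in front of the ring closure. The blind forecast of 40.0 kcal/mol for the barrier in electronic energy above the minimum at the reactant end of the path at M06-2X/def2-TZVP//B3LYP-D3(BJ)/def2-SVP in the gas phase was 20.7 kcal/mol too low.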